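`C[C:4](C)=[NH:2].O=[CH2:8]`

The bonds to be made are C4-H8 and N2-C8, the bond to be broken is C8-H8, and C4-N2 is the double bond of the reaction `C[C:4](C)=[NH:2].O=[CH2:8]>>C[CH:4](C)[NH:2][CH:8]=O`. The steps of one class all share one pattern of changing bonds between the same elements; in this step a carbon-hydrogen bond forms, a carbon-nitrogen bond forms, a carbon-hydrogen bond breaks and a carbon-nitrogen double bond becomes a single bond; the members are steps that start from two molecules, taken from a public data set and computed anew. For the class it counts which bonds change and which of them share an atom, nothing else in the molecules; no member has more than 9 non-hydrogen atoms. One partner, `C[C:4](C)=[NH:2]`, is the imine of acetone: C4 carries two methyl groups and the double bond to N2, and N2 carries one hydrogen. The other partner, `O=[CH2:8]`, is formaldehyde: C8 carries the double bond to oxygen and two hydrogens, one of them H8. Neither molecule bears a formal charge as drawn, and neither contains a ring. H8 passes from the carbon of the aldehyde to the carbon of the imine: C8-H8 breaks and C4-H8 forms. In the same step N2-C8 forms, joining the nitrogen of the imine to the carbon of the aldehyde, and C4-N2 drops to a single bond. At the saddle point the reacting atoms C4, N2, C8 and H8 form a ring of four atoms, and each of them stands in two of the changing bonds. The product, `C[CH:4](C)[NH:2][CH:8]=O`, is a formamide: C4 now bears the former H8, N2 and the two methyl groups, N2 bears C8 and its own hydrogen, and C8 bears the oxygen, N2 and one hydrogen. Geometries from B3LYP-D3(BJ)/def2-SVP; on them electronic energies in the gas phase, barriers from the separated molecules. 42.4 kcal/mol at M06-2X/def2-TZVP, 43.1 kcal/mol at ωB97M-V/def2-TZVP: this step's barrier moves by +0.7 kcal/mol between the two. Its class, 32 steps computed alike, has a median of +0.1 kcal/mol for that change, with eight of ten from -1.1 kcal/mol to +0.7 kcal/mol: this step lies at the upper edge of that span. The class's median move is small, +0.1 kcal/mol, so it is the allowance that counts; what carries over to a next step computed alike is the barrier at M06-2X/def2-TZVP plus the class's median, with an allowance of 1.2 kcal/mol, as an estimate of the barrier at ωB97M-V/def2-TZVP: eight of ten or more of the counted steps lay inside. Left as it stands, this step's 42.4 kcal/mol at M06-2X/def2-TZVP lies 0.7 kcal/mol from its barrier at ωB97M-V/def2-TZVP; the sum with the median, 42.5 kcal/mol, is 0.6 kcal/mol off, within the allowance. The 32 steps counted include this step.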